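Notes to self, on one silyl step. Start at the reactant end of the path, before any bond has started to change. The whole step as drawn, with its atoms labelled: `C[Si:1](C)(C)[C@H:2]1[CH:3]=[CH:4][C:9](c2ncco2)=[CH:7]1>>C[Si:1](C)(C)[C@@H:3]1[CH:2]=[CH:7][C:9](c2ncco2)=[CH:4]1`. Without the labels, the two sides are `C[Si](C)(C)[C@H]1C=CC(c2ncco2)=C1` and `C[Si](C)(C)[C@@H]1C=CC(c2ncco2)=C1`. As drawn, from left to right, this step is a [1,5]-sigmatropic shift of a silyl group around a cyclopentadiene ring.

Reactant, atom by atom. The carbon ring has five members, running C2, C3, C4, C9, C7 and back to C2. C2 is its one saturated carbon: it carries a hydrogen and the trimethylsilyl group, attached through Si1, with three methyl groups on Si1. The ring has two double bonds as drawn, C3-C4 and C9-C7, joined by the single bond C4-C9. C3, C4 and C7 each carry one hydrogen. C9 carries no hydrogen. It bears the oxazolyl group, a ring of five atoms (three carbons, one nitrogen, one oxygen), attached through the carbon that lies between the nitrogen and the oxygen.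

Now the groups around the atoms that react. The silyl group starts on C2 and ends on C3, a ring neighbour of C2. C3 bears a hydrogen and nothing else. C7, the other ring neighbour of C2, likewise bears a hydrogen and nothing else. The oxazolyl group stands on neither C2 nor C3, and C9 is a neighbour of neither: C7 lies between C9 and C2, and C4 lies between C9 and C3.

The bond changes, as drawn. One bond breaks and one forms: Si1-C2 breaks, and Si1-C3 forms. The other four change order around the ring. C3-C4 drops to a single bond, and C2-C7 rises to a double bond. C9-C7 drops to a single bond, and C4-C9 rises to a double bond.

Product, read the same way. C3 is now the saturated ring carbon, carrying its hydrogen and Si1 with the three methyl groups. C2 keeps its hydrogen and belongs to the double bond C2-C7. The oxazolyl group is still on C9, now with C4 between C9 and the silyl-bearing carbon. The connectivity of the two sides is the same: the plain strings differ only in the stereo mark at the saturated carbon, which makes them mirror images as drawn.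

A bond's progress is the share made of its change in Wiberg bond order from end to end of the path; the energies, electronic, in the gas phase, at B3LYP-D3(BJ)/def2-SVP, count from the minimum at the reactant end of the path. This step's barrier is 14.5 kcal/mol and its reaction energy -0.4 kcal/mol. The saddle point has Si1-C3 at 2.22 Å (bond order 0.37) and Si1-C2 at 2.22 Å (bond order 0.37). At the saddle point the two forming and breaking bonds have come 50% of their way on the mean; its class, 152 steps computed alike, has a median of 51%, with eight of ten from 49% to 54%: this step lies at the lower edge of that span, within a point of its end. Cut in two at their median reaction energy, +1.4 kcal/mol, these steps part so: the half with the lower reaction energies has its saddle points at a median of 50%, the other half at 52%: in this class the bonds have come less far at the saddle points of the steps with the lower reaction energies; this step is of the half with the lower reaction energies. Three classes computed alike, in the order of their median reaction energies, each with that median and with the median of how far the bonds have come at its saddle points: an allylboration of an aldehyde, 67 steps: -36.4 kcal/mol, 38%; a [3,3]-sigmatropic rearrangement of an allylic imidate to an amide (the Overman type), 90 steps: -19.1 kcal/mol, 45%; this step's class, 152 steps: +1.4 kcal/mol, 51%. On a next step of this step's class allow for 3 points to either side of the class's median: eight of ten or more of its steps lie within that; less far the lower that next step's reaction energy.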